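Which groups sit on or next to the reacting atoms in this reaction, `C[C:4](=[C:3]=[O:1])[C:6](C)(O)[CH:7]=O>>C/[C:4]([C:3](=[O:1])[CH:7]=O)=[C:6](/C)O`?

A carbon-carbon bond forms, a carbon-carbon bond breaks, a carbon-carbon single bond becomes a double bond and a carbon-carbon double bond becomes a single bond: this step and the other members of its class, steps that start from one molecule, taken from two public data sets and computed anew, share this pattern of bonds. Membership goes by the changing bonds and by which of them share an atom, not by what else the molecule bears; the largest member has 10 non-hydrogen atoms.

The reactant is open-chain and holds a ketene unit and an aldehyde group. C3 is the ketene carbon, doubly bonded to both O1 and C4. C4 bears a methyl group and is singly bonded to C6. C6 carries four groups: C4, a methyl group, a hydroxyl group and C7. C7 is the aldehyde carbon, with its hydrogen and its doubly bonded oxygen.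

Which bonds change between these atoms? C6-C7 breaks and C3-C7 forms, so the aldehyde group is bonded to C6 in the reactant and to C3 in the product. C3-C4 drops to a single bond, and C6-C4 rises to a double bond.

Which atoms make up the ring at the saddle point? C3, C4, C6 and C7 form a four-membered ring there, and O1 lies outside it.

What is new in the product? C3 is now a ketone carbon directly bonded to the aldehyde carbon C7, and C6 bears its hydroxyl group on the new double bond to C4, an enol.

The two barriers told here count from the minimum at the reactant end of the path; in this class one molecule passes through the saddle point; all at B3LYP-D3(BJ)/def2-SVP, geometries and harmonic frequencies too, as an ideal gas at 298.15 K and 1 atm. A free energy of activation holds more than the electronic barrier: the changes in zero-point energy and thermal enthalpy, and the entropy change times minus the temperature. This step's barrier is 55.6 kcal/mol in electronic energy and 55.3 kcal/mol in free energy: a correction of -0.3 kcal/mol. Among 812 steps of this class the correction runs from -3.8 kcal/mol to -0.1 kcal/mol in four cases of five, with -2.1 kcal/mol as its median; the step told here lies inside that range. Taking 2.1 kcal/mol off the electronic barrier of each of these steps gave the one in free energy to within 2.0 kcal/mol in at least four cases in five: the margin to keep. On this step the rule predicts 53.5 kcal/mol, the calculation finds 55.3 kcal/mol, 1.8 kcal/mol away, inside the margin.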